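What does the transition state of the step `C[C:6](/[CH:4]=[CH:2]\[CH3:3])=[CH:8]\F>>C/[C:6](=[CH:4]/[CH:2]=[CH2:3])[CH2:8]F` look like, and how much energy does it cost?

The step drawn here, read from left to right, is a [1,5]-sigmatropic hydrogen shift.

The forecaster saw only the structures, the bonds that change, the level, the medium and the question; it saw no number of the calculation. The drawing itself gives a good deal. In the reactant, H3 sits on the methyl carbon C3, at one end of a chain of five carbons that runs C3, C2, C4, C6, C8. The far end, C8, carries the fluorine, and C6 carries a methyl group. H3-C3 breaks and H3-C8 forms. C3-C2 and C4-C6 each rise to a double bond, while C2-C4 and C6-C8 each drop to a single bond.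

The forecaster pictured H3 bridging C3 and C8 roughly symmetrically. It reasoned that the step would trade a disubstituted and a trisubstituted alkene for a monosubstituted and a trisubstituted one. The forecaster concluded that the step should be close to thermoneutral, perhaps mildly uphill. The transition state should then sit near the middle of the path. The two partial bonds to H3 should be close in length, with the one to C3 only slightly shorter than the one to C8. For the energy, the forecaster argued that the flexible chain would have to close into a ring and that a strong carbon-hydrogen bond would be partly broken at the saddle point. It judged that the fluorine would give no strong acceleration.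

Now for the calculation. What follows is electronic energy at ωB97M-V/def2-TZVP on geometries from B3LYP-D3(BJ)/def2-SVP in the gas phase, with each barrier counted from the minimum at the reactant end of the path, wherever nothing else is named.

How high is the climb? With the saddle point and the minima on both sides kept as optimised at B3LYP-D3(BJ)/def2-SVP, the barrier in electronic energy above the minimum at the reactant end of the path in the gas phase comes to 33.5 kcal/mol at B3LYP-D3(BJ)/def2-SVP, 35.9 kcal/mol at B3LYP/6-31G(d), 32.3 kcal/mol at PBE0-D3(BJ)/def2-SVP, 32.7 kcal/mol at PBE0-D3(BJ)/def2-TZVP and 37.3 kcal/mol at ωB97M-V/def2-TZVP. The blind forecast of 37.0 kcal/mol for the barrier in electronic energy above the minimum at the reactant end of the path at ωB97M-V/def2-TZVP//B3LYP-D3(BJ)/def2-SVP in the gas phase lies 0.3 kcal/mol under the calculated value and counts as a hit. The step as a whole comes with a reaction energy of 2.8 kcal/mol at ωB97M-V/def2-TZVP//B3LYP-D3(BJ)/def2-SVP in the gas phase, in electronic energy, between the minima at the two ends of the path.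

Next comes the geometry of the saddle point, which has a single imaginary frequency of 1589i cm-1. On the bond that H3 reaches, the product has H3-C8 at 1.10 Å at the product end of the path, and the saddle point has H3-C8 at 1.43 Å at the transition state. The forecast of 1.44 Å for H3-C8 is 0.01 Å longer than the calculated value and counts as a hit. On the bond that H3 leaves, the reactant has H3-C3 at 1.10 Å at the reactant end of the path, and the saddle point has H3-C3 at 1.43 Å at the transition state. The forecast of 1.40 Å for H3-C3 is 0.03 Å shorter than the calculated value and counts as a hit.

Where on the path does this structure stand? Bond orders are Wiberg bond orders in the IAO basis and charges are IAO charges, at B3LYP-D3(BJ)/def2-SVP. The two bonds to H3 show an H3-C8 bond order of 0.46 at the transition state and an H3-C3 bond order of 0.46. The carbon chain has a C3-C2 bond order of 1.38 and a C4-C6 bond order of 1.43. Its remaining two bonds show a C2-C4 bond order of 1.46 and a C6-C8 bond order of 1.31. Along the path the bonds change in one stage, and the calculation assigns the step a synchronicity of 0.97 at the transition state. H3-C8 has made 49% of its change in bond order at the transition state, and H3-C3 has made 52% of its change in bond order. On average the two forming and breaking bonds stand at 51% of their change in bond order. The blind forecast that the transition state would be central holds: the saddle point is central.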